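For the step `C(F)(F)(Sc1ccc(C(=O)N(c2c(oc[c:3]2)C(O)=O)C[CH:9]=[CH2:2])cc1)F>>O=C(O)c1c2[c:3]([CH2:2][CH:9]CN2C(=O)c2ccc(SC(F)(F)F)cc2)co1`, what changes between the drawn structures, how far apart are the new partners at the saddle point, and what is the barrier?

C3 is a furan ring carbon drawn without hydrogen, and it carries the unpaired electron. One neighbour of C3 is the furan carbon that bears a hydrogen; the other is the furan carbon that bears the nitrogen. The carboxylic acid group stands on the next ring carbon beyond that one, which is bonded to the ring oxygen. The nitrogen has no hydrogen: it holds a benzoyl group, with a trifluoromethylthio substituent on its benzene ring, and the allyl group. In that allyl group C2 is the methylene end of the double bond and C9 is its inner carbon. The step is an attack of an aryl radical on an allyl group that makes a six-membered ring.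

As drawn, one bond forms, C2-C3, and none breaks. C2-C9 becomes a single bond, and in the product C9 carries the unpaired electron.

How far apart are C2 and C3 at the saddle, and how does that distance compare with the new bond in the product? The computation returns a C2-C3 distance of 2.35 Å at the transition state and C2-C3 at 1.50 Å at the path's product end. What does the alkene bond look like across the three structures? The computed values are C2-C9 at 1.32 Å at the reactant end, C2-C9 at 1.35 Å in the transition structure and C2-C9 at 1.49 Å at the path's product end.

How high does the barrier lie? For the energies, barriers start from the minimum at the start of the path, as gas-phase electronic energy. The energies and coordinates are those of OrbMol v2, which is a neural network potential. The ring closure has a 2.5 kcal/mol barrier. Where does the step end? The calculation arrives at a reaction energy that comes to -44.7 kcal/mol from one end of the path to the other. The path started from one starting conformer. The potential was trained to match ωB97M-V with def2-TZVPD.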